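`CCC/[N:2]=[CH:4]/[CH:3]=[CH:9]\[O:7][C:6](C)=O>>CCC[N:2](/[CH:4]=[CH:3]\[CH:9]=[O:7])[C:6](C)=O`

`C[C:6](=O)[O:7]/[CH:9]=[CH:3]\[CH:4]=[N:2]\c1cccc(Cl)c1>>C[C:6](=O)[N:2](c1cccc(Cl)c1)/[CH:4]=[CH:3]\[CH:9]=[O:7]`

One class holds both reactions shown: taken from left to right as drawn, either one is a 1,5-shift of an acyl group from oxygen to nitrogen.

The propyl member and the 3-chlorophenyl member share one skeleton: a chain of five atoms, O7, C9, C3, C4 and N2, and an acetyl group whose carbonyl carbon is C6. Reading the left-hand side as a synthetic chemist, I see an enol acetate and an imine in one molecule, with the acetyl group on O7 at one end of the chain and the imine nitrogen N2 at the other. The right-hand side of each reaction is one molecule too, an amide and an aldehyde: the acetyl group stands on N2, and O7 is the aldehyde oxygen.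

The right-hand side has a new N2-C6 bond, and the O7-C6 bond is gone. C4-C3 rises to a double bond, and C9-O7 rises to a double bond. N2-C4 drops to a single bond, and C3-C9 drops to a single bond.

The one group that is changed is the group on N2: propyl in the propyl member, 3-chlorophenyl in the 3-chlorophenyl member. On both sides of each reaction this group is bonded directly to N2, an atom whose bonds change, and on the right-hand side it is next to C4 and C6. In the propyl member, the end carbon of the chain is the atom on N2. In the 3-chlorophenyl member, a ring carbon is the atom on N2, and the chlorine stands at the meta position of that ring.

The structures of reactants and products were optimised once, in the gas phase, and both media use them; the level B3LYP-D3(BJ)/def2-SVP and electronic energy are common to the four reaction energies; either member's reaction energy is a difference between the reactant and the product, each at its lowest located minimum: right-hand side less left-hand side; a difference of 1.0 kcal/mol or less is too close to call; above that, the lower reaction energy is the more negative or less positive one.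

The reaction energies in the gas phase are -9.0 kcal/mol (the propyl member) and -1.5 kcal/mol (the 3-chlorophenyl member); the difference comes to 7.5 kcal/mol, and the lower value belongs to the propyl member.

Taken in a conductor-like polarizable continuum model of acetonitrile, the reaction energy is -10.0 kcal/mol in the propyl member's case and -5.6 kcal/mol in the 3-chlorophenyl member's: the propyl member is lower in reaction energy by 4.4 kcal/mol.

On paper, the 3-chlorophenyl member's reaction forwards and the propyl member's backwards add up to an exchange, whose energy is the 3-chlorophenyl member's reaction energy less the propyl member's.

The step from the gas phase to the conductor-like model of acetonitrile changes the reaction energy of the propyl member by -1.0 kcal/mol and that of the 3-chlorophenyl member by -4.1 kcal/mol; the difference was +7.5 kcal/mol and becomes +4.4 kcal/mol: a change of 3.1 kcal/mol.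

In this class, where 168 pairs of 147 reactions are counted, the median sizes are 2.0 kcal/mol for the shift of a reaction energy and 1.1 kcal/mol for the change of a difference; in eight pairs out of ten the change stays at 2.2 kcal/mol or less; a lower member can be named in the gas phase in 107 pairs: in the conductor-like model of acetonitrile the same member is lower in 82, the other in 2, and the call is too close in 23; that count includes this pair.

If a further pair from the class is to be judged, the difference in the conductor-like model of acetonitrile can be put equal to the one in the gas phase, a rule that is off by 2.2 kcal/mol or less eight times out of ten; the ranking is kept in 82 of 107 ranked pairs; for a single reaction energy the median shift is 2.0 kcal/mol, above the difference's 1.1 kcal/mol yet under two times that; the 2.2 kcal/mol reflects how the differences scatter, not how accurate the continuum model is.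

In this pair the difference changes by 3.1 kcal/mol, outside the rule's 2.2 kcal/mol; and the propyl member keeps the lower reaction energy from the gas phase to the conductor-like model of acetonitrile.

How often such an estimate holds was counted on some computed cases of the class; for further cases it may hold less often.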